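The bonds to be made and broken can be read from the labels of `CC[S@:1]([CH2:9][CH3:6])=[N:8]C(=O)c1ccc(Cl)cc1>>[CH2:6]=[CH2:9].CC[S:1][NH:8]C(=O)c1ccc(Cl)cc1`: N8-H6 forms, while C6-H6 and C9-S1 break.

The step drawn here, read from left to right, is a syn elimination of a sulfilimine over five centres, the nitrogen taking the beta hydrogen, giving an alkene and a sulfenamide.

What is the starting molecule? It is a sulfilimine whose sulfur, S1, carries two ethyl groups and a double bond to N8. One of these ethyl groups is the reacting one: C9 is bound to S1, and its neighbour C6 is a methyl carbon with three hydrogens, H6 among them.

What stands at the reacting carbons beyond that? C9 carries two hydrogens and C6 has only its hydrogens and C9, with no substituent on either carbon.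

What stands at the nitrogen? N8 carries no hydrogen in the starting molecule. Its other neighbour is the carbonyl carbon of a benzoyl group, and the benzene ring of that group bears a chlorine para to the carbonyl.

Where do the atoms end up? One molecule gives two. H6 passes from C6 to N8. C9 leaves S1, and C6-C9 rises to a double bond, giving ethene with its two methylene ends.

What is the sulfur-containing product? It is the sulfenamide, in which S1 carries one ethyl group and a single bond to N8, and N8 carries the former H6 and the chlorobenzoyl group.

Each barrier stands above the reactant at its lowest located minimum; all barriers rest on electronic energies from B3LYP-D3(BJ)/def2-SVP; every structure stays as optimised in the gas phase; a solvent model changes the energy alone.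

For this step the calculation gives a barrier of 26.2 kcal/mol in the gas phase and of 27.3 kcal/mol in a conductor-like polarizable continuum model of toluene: the change of medium shifts the barrier by +1.1 kcal/mol.

Taking the 75 counted steps of the class together, a median shift of +1.7 kcal/mol is found, and a span of +0.7 kcal/mol to +2.5 kcal/mol for eight of ten; this step, itself counted, lies within that span.

For a further step that belongs to this class, add 1.7 kcal/mol to the value in the gas phase, and the result estimates that step's barrier in the conductor-like model of toluene, plus or minus 1.0 kcal/mol, the farthest that the span runs from its median; the margin speaks of the shift alone and leaves open whether the continuum model is right; more than half of the median shift is margin here (1.0 kcal/mol of 1.7 kcal/mol): the direction carries to a further step, the size much less so.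

Taking this step as the case, 26.2 kcal/mol plus 1.7 kcal/mol is 27.9 kcal/mol; the barrier computed in the conductor-like model of toluene is 27.3 kcal/mol; the gap, 0.6 kcal/mol, lies inside the margin; without the 1.7 kcal/mol of the rule the gap is 1.1 kcal/mol. On the same geometries the more reliable ωB97M-V/def2-TZVP gives this step a gas-phase barrier of 36.4 kcal/mol.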